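A: Look at `C=[C:9]1[N:6](C)[C:4](=O)[CH:7]1N`. It is a ring of four atoms as drawn: C9, N6, C4 and C7. C9 carries a methylene group outside the ring, N6 a methyl group, C4 the carbonyl oxygen, and C7 an amino group and one hydrogen.

B: And the products?

A: `N[CH:7]=[C:4]=O` and `C=[C:9]=[N:6]C`. C7 and C4 leave in one fragment, C9 and N6 in the other.

B: Then which bonds are involved?

A: C7-C9 breaks and N6-C4 breaks. C7-C4 rises to a double bond, and N6-C9 rises to a double bond. These are the four bonds of the drawn ring.

B: What about the saddle point?

A: There the reacting atoms form a ring of four atoms. The geometries of the saddle point and of the minima on both sides were optimised at B3LYP-D3(BJ)/def2-SVP in the gas phase. The other levels are single points on those structures.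

B: So I have three questions. How high is the barrier at the geometry's own level? What do the other levels give for it? How large are the shifts against the geometry's own level, and which way do they go?

A: A convention before any energy: unless something else is named, an energy here is an electronic energy at B3LYP-D3(BJ)/def2-SVP in the gas phase, and a barrier is counted from the minimum at the reactant end of the path.

B: Good. Now the barriers.

A: For this ring opening, with the saddle point and the minima on both sides kept as optimised at B3LYP-D3(BJ)/def2-SVP, the barrier in electronic energy above the minimum at the reactant end of the path in the gas phase comes to 68.9 kcal/mol at B3LYP-D3(BJ)/def2-SVP, 68.6 kcal/mol at B3LYP/def2-SVP and 76.0 kcal/mol at ωB97M-V/def2-TZVP.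

B: And the reaction energies, in that order of levels?

A: The geometry's own level yields a 49.0 kcal/mol reaction energy in electronic energy between the minima at the two ends of the path at B3LYP-D3(BJ)/def2-SVP in the gas phase. The calculation then finds a 46.9 kcal/mol reaction energy in electronic energy between the minima at the two ends of the path at B3LYP/def2-SVP//B3LYP-D3(BJ)/def2-SVP in the gas phase. The third value is a 47.9 kcal/mol reaction energy in electronic energy between the minima at the two ends of the path at ωB97M-V/def2-TZVP//B3LYP-D3(BJ)/def2-SVP in the gas phase.

B: Now the shifts in the barrier.

A: For one of the single-point levels, set against B3LYP-D3(BJ)/def2-SVP, B3LYP/def2-SVP//B3LYP-D3(BJ)/def2-SVP moves the barrier, counted from the minimum at the reactant end of the path, by 0.3 kcal/mol, which counts as about the same, both in electronic energy in the gas phase.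

B: And for the other one?

A: Set against B3LYP-D3(BJ)/def2-SVP, ωB97M-V/def2-TZVP//B3LYP-D3(BJ)/def2-SVP raises the barrier, counted from the minimum at the reactant end of the path, by 7.1 kcal/mol, both in electronic energy in the gas phase.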